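In `O=C1CC[N+:1](=[CH2:3])[N-:7]1.C1COC(C[C:2]#[CH:9])O1>>O=C1CC[N:1]2[CH2:3][CH:9]=[C:2](CC3OCCO3)[N:7]12`, the bonds to be made are C3-C9 and N7-C2. No bond breaks outright: C3-N1 drops to a single bond, and the C9-C2 triple bond becomes a double bond. C3 is the methylene end on the positively charged N1, and N7 carries the formal negative charge inside a five-membered ring, next to the carbonyl carbon. C9 is the terminal alkyne carbon with its hydrogen, and C2 bears a methylene group that leads to a five-membered ring with two oxygen atoms. In the product, N1, C3, C9, C2 and N7 make up a new five-membered ring, and C9-C2 is its double bond. As drawn, from left to right, this step is a 1,3-dipolar cycloaddition of an azomethine imine to an alkyne.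

The saddle point of this step and the minima on both sides were optimised at B3LYP-D3(BJ)/def2-SVP in gas phase. B3LYP/6-31G(d) and ωB97X-D/def2-SVP enter as single points on those structures. How high is the barrier at each of the three levels? How far does the number differ from one level to another? And what does the starting point of the count do to it? Unless the sentence names something else, read every energy as electronic energy at B3LYP-D3(BJ)/def2-SVP in the gas phase and every barrier as measured from the separated molecules.

The shifts come level by level, starting from the level of the geometries. For the first single point, in electronic energy in the gas phase, the change from B3LYP-D3(BJ)/def2-SVP to B3LYP/6-31G(d)//B3LYP-D3(BJ)/def2-SVP raises the barrier, counted from the separated molecules, by 8.4 kcal/mol. For the second, in electronic energy in the gas phase, the change from B3LYP-D3(BJ)/def2-SVP to ωB97X-D/def2-SVP//B3LYP-D3(BJ)/def2-SVP raises the barrier, counted from the separated molecules, by 2.7 kcal/mol. Now the barriers themselves. With the saddle point and the minima on both sides kept as optimised at B3LYP-D3(BJ)/def2-SVP, the barrier in electronic energy above the separated molecules in the gas phase comes to 1.2 kcal/mol at B3LYP-D3(BJ)/def2-SVP, 9.6 kcal/mol at B3LYP/6-31G(d) and 3.9 kcal/mol at ωB97X-D/def2-SVP.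

The reaction energies come next. The calculation finds a -64.5 kcal/mol reaction energy at B3LYP-D3(BJ)/def2-SVP in the gas phase, in electronic energy, between the separate, relaxed molecules of the two sides. The first single point comes to a -54.5 kcal/mol reaction energy at B3LYP/6-31G(d)//B3LYP-D3(BJ)/def2-SVP in the gas phase, in electronic energy, between the separate, relaxed molecules of the two sides. The second single point yields a -71.0 kcal/mol reaction energy at ωB97X-D/def2-SVP//B3LYP-D3(BJ)/def2-SVP in the gas phase, in electronic energy, between the separate, relaxed molecules of the two sides.

One question remains, on the starting point of the count: how high is the saddle point above the complex that the two partners form on meeting? The path from that complex to the saddle point has a barrier of 14.5 kcal/mol at B3LYP-D3(BJ)/def2-SVP in the gas phase, in electronic energy, above the complex of the two partners. Counted from the complex of the two partners the barrier in electronic energy at B3LYP-D3(BJ)/def2-SVP in the gas phase is 13.3 kcal/mol higher than counted from the separated molecules. Keep basis-set superposition in mind: with a double-zeta basis, partners that sit close use each other's basis functions, so the complex and the saddle point both come out a few kcal/mol too low relative to the separated molecules. Outside that comparison, ωB97M-V/def2-TZVP, which benchmarks usually find more accurate, gives this step a barrier of 7.7 kcal/mol above the separated molecules and a reaction energy of -61.0 kcal/mol on the same geometries.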